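Start with what the forecaster could see, and what not. It saw the two drawn structures, the list of bonds that change, and the question; it saw no number at all. You can read the same things off `[H]/[C-:4]=[C:3]1\[C@H](N)C[CH:1]=[NH+:7]1`. A ring of five atoms holds N7, which carries a formal positive charge and is doubly bonded to C1. Outside the ring, C4 carries a formal negative charge and is doubly bonded to the ring atom C3. In `[H]/[N:7]=[CH:1]/CC(N)[C:3]#[CH:4]` the ring is gone: N7-C3 breaks, the link from C3 to C4 is drawn as a triple bond, and both formal charges have disappeared.

How did the forecaster get from there to its guesses? The forecaster reasoned that the lone pair on C4 would fold into the neighbouring double bond while N7 would leave with the pair of the breaking bond. It reasoned that both charges would be cancelled in one motion, so the product should lie well below the reactant. It mistakenly thought that the lone pair would stand anti to the breaking bond, so that no rotation should be needed; as drawn, the hydrogen on C4 is anti to that bond and the lone pair is syn. In the forecaster's view the nitrogen should be a good leaving group, since it would depart as part of a neutral imine. From all this it expected a low barrier. It also expected a transition state that comes early, with the breaking bond stretched only slightly beyond a single bond.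

Now the calculation, and geometry comes before energy. How long is the breaking bond? The calculation gives an N7-C3 distance of 1.42 Å at the reactant end of the path and an N7-C3 distance of 1.77 Å at the transition state. On that length: the forecast of 1.85 Å for N7-C3 came out 0.08 Å too long, which counts as a hit.

Where along the path does the saddle point stand? A word on terms is needed here: by bond order is meant the Wiberg bond order in the IAO basis, by charge the IAO charge, at B3LYP-D3(BJ)/def2-SVP. The calculation gives an N7-C3 bond order of 0.53 at the transition state, beside a C3-C4 bond order of 2.34 and a C1-N7 bond order of 1.83. Counted as progress, N7-C3 has covered 49% of the way to its product bond order. On the position of the saddle point: the blind forecast that the transition state would be early does not hold: the transition state is central.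

What remains is the height of the climb. You need the convention for the energies: what follows is electronic energy at ωB97M-V/def2-TZVP on geometries from B3LYP-D3(BJ)/def2-SVP in the gas phase wherever nothing else is named, with each barrier counted from the minimum at the reactant end of the path. For the whole step the calculation gives a reaction energy in electronic energy between the minima at the two ends of the path at ωB97M-V/def2-TZVP//B3LYP-D3(BJ)/def2-SVP in the gas phase that comes to -30.4 kcal/mol. For the climb itself it gives an 8.1 kcal/mol barrier in electronic energy above the minimum at the reactant end of the path at ωB97M-V/def2-TZVP//B3LYP-D3(BJ)/def2-SVP in the gas phase. On the barrier: the blind forecast of 7.0 kcal/mol for the barrier in electronic energy above the minimum at the reactant end of the path at ωB97M-V/def2-TZVP//B3LYP-D3(BJ)/def2-SVP in the gas phase came out 1.1 kcal/mol too low, which counts as a hit.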